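The bonds to be made, and the bonds that change order, are named by their atom labels in the reaction as drawn: `CC(=O)[C:9]#[N+:2][S-:1].CC[C:8](C1CC1)=[O:6]>>CC[C@@:8]1(C2CC2)[S:1][N:2]=[C:9](C(C)=O)[O:6]1`. As drawn, from left to right, this step is a 1,3-dipolar cycloaddition of a nitrile sulfide to a carbonyl group.

Two bonds have to be made: C9-O6 and S1-C8. Two existing bonds stay in place and change order: C9-N2 drops from a triple to a double bond, and O6-C8 drops to a single bond.

Take the nitrile sulfide. Its reacting atoms form a chain of three, C9, N2 and S1. C9 is triple-bonded to N2, N2 is bonded to S1, and S1 is bonded to nothing else. As drawn, N2 carries the formal positive charge and S1 the formal negative charge. C9 carries an acetyl group, and the bonds of that group are absent from the list of bonds that change.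

The partner is ethyl cyclopropyl ketone. Its carbonyl carbon C8 is double-bonded to O6 and carries an ethyl group and a cyclopropyl group. O6 is bonded to C8 alone. The three-membered ring of the cyclopropyl group stays intact in the product as drawn.

The two ends of the chain pair with the two ends of the carbonyl group: the carbon end, C9, bonds to the oxygen O6, and the sulfur end, S1, bonds to the carbon C8.

What is new in the product is a neutral five-membered ring of C8, S1, N2, C9 and O6. C8 is now a stereocentre bearing the ethyl group, the cyclopropyl group, S1 and O6, and C9 bears the acetyl group and O6.

The geometries come from B3LYP-D3(BJ)/def2-SVP; the barriers, electronic energies in the gas phase, count from the separated molecules. This step's barrier reads 4.3 kcal/mol at B3LYP-D3(BJ)/def2-SVP and 7.3 kcal/mol at ωB97M-V/def2-TZVP, a move by +3.0 kcal/mol. The class's own record, 42 steps computed alike: a median move of +2.8 kcal/mol, eight of ten from +2.0 kcal/mol to +3.9 kcal/mol: this step lies inside that span. The barrier at B3LYP-D3(BJ)/def2-SVP with the class's median added came within 1.1 kcal/mol of the barrier at ωB97M-V/def2-TZVP in eight of ten or more of these steps: allow for as much on a next step of the class. For this step too the sum came within the allowance: 7.1 kcal/mol, 0.2 kcal/mol from its barrier at ωB97M-V/def2-TZVP; without the median added the miss is 3.0 kcal/mol; this step is itself among the 42 steps counted.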